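Which bonds change in the step `Fc1cccc([C@H:6]2[CH:9]=[CH:8][CH2:7]2)c1>>Fc1cccc(/[CH:6]=[CH:9]\[CH:8]=[CH2:7])c1`, what stands at the reacting atoms, and what barrier does the calculation give?

The step drawn here, read from left to right, is an electrocyclic ring opening of a cyclobutene.

C6-C7 breaks. Three further bonds change their order: C6-C9 rises to a double bond, C8-C7 rises to a double bond, and C9-C8 drops to a single bond.

The reactant is a cyclobutene with one substituent, and its ring holds four carbons. C9 and C8 are the alkene carbons, joined by the ring's one double bond, and each bears one hydrogen. C7 is a methylene carbon between C8 and C6. C6 is the ring's sole stereocentre, drawn as a single enantiomer; it bears one hydrogen and a meta-fluorophenyl group. The fluorine stands on the benzene ring meta to the carbon attached to C6. C7, C8 and C9 carry hydrogen alone beyond their ring bonds.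

The product is an open-chain conjugated diene, and the four-membered ring is gone. Its new double bonds are C6-C9 and C8-C7, linked by the single bond C9-C8. C6 now bears one hydrogen and the meta-fluorophenyl group and is a stereocentre no longer, and C7 is a terminal methylene group. As drawn, the C6-C9 double bond is Z, with the benzene ring and C8 on the same side.

Geometries from B3LYP-D3(BJ)/def2-SVP; on them electronic energies in the gas phase, barriers from the reactant at its lowest located minimum.

From B3LYP-D3(BJ)/def2-SVP to B3LYP-D3(BJ)/def2-TZVP this step's barrier goes from 35.6 kcal/mol to 33.8 kcal/mol: by -1.8 kcal/mol.

The class's own record, 208 steps computed alike: a median move of -2.1 kcal/mol, eight of ten from -2.4 kcal/mol to -1.6 kcal/mol: this step lies inside that span.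

The barrier at B3LYP-D3(BJ)/def2-SVP with the class's median added came within 0.5 kcal/mol of the barrier at B3LYP-D3(BJ)/def2-TZVP in eight of ten or more of these steps: allow for as much on a next step of the class.

For this step too the sum came within the allowance: 33.5 kcal/mol, 0.3 kcal/mol from its barrier at B3LYP-D3(BJ)/def2-TZVP; taken as it is, the barrier at B3LYP-D3(BJ)/def2-SVP misses that at B3LYP-D3(BJ)/def2-TZVP by 1.8 kcal/mol; this step is one of the 208 steps counted.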